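Look at the groups on the reacting atoms in this drawing: `Br[C:3](=[CH2:5])[CH:2]=[O:4].CCO[CH:8]=[CH2:7]>>CCO[C@@H:8]1[CH2:5][C:3](Br)=[CH:2][O:4][CH2:7]1`. The step drawn here, read from left to right, is a hetero-Diels-Alder reaction of a heterodiene with an alkene. What is the heterodiene? It is `[CH2:5]=[C:3](Br)[CH:2]=[O:4]`, an aldehyde whose chain of four atoms runs O4, C2, C3, C5. Bromine sits on C3, the carbon next to the carbonyl carbon C2, and C5 is a methylene end. C2 carries one hydrogen. And the alkene? That is `[CH2:7]=[CH:8]OCC`, ethyl vinyl ether, with the ethoxy group on C8 and a second methylene end at C7. What do you find on the right? You find one molecule, `CCO[C@H:8]1[CH2:7][O:4][CH:2]=[C:3](Br)[CH2:5]1`, with a ring of six atoms, five carbons and one oxygen, in the order C8, C5, C3, C2, O4, C7. Which bonds are new? Two bonds form. C5-C8 joins the methylene end of the heterodiene to the ethoxy-bearing carbon of the alkene. O4-C7 joins the aldehyde oxygen to the methylene end of the alkene. What becomes of the double bonds on the left? C5-C3 drops to a single bond, C2-O4 drops to a single bond, and C8-C7 drops to a single bond. C3-C2 rises to a double bond, the one double bond of the ring. Both levels are run on one set of geometries, from B3LYP-D3(BJ)/def2-SVP; the energies are electronic, in the gas phase; reaction energies are differences between the separate, relaxed molecules of the two sides. For this step the calculation gives a reaction energy of -22.3 kcal/mol at B3LYP/def2-SVP and of -28.0 kcal/mol at B3LYP-D3(BJ)/def2-SVP, a shift of -5.7 kcal/mol. Over 174 counted steps of this class, the same change of level shifts the reaction energy by -6.8 kcal/mol in the median, by -8.8 kcal/mol to -5.6 kcal/mol in eight of ten; this step is among those counted and lies inside that span. On a further step of the class, the class's rule gives that step's reaction energy at B3LYP-D3(BJ)/def2-SVP as the one at B3LYP/def2-SVP less 6.8 kcal/mol; 2.0 kcal/mol is the margin (how far that span reaches from its median); such a margin covers the move from one level to the other and says nothing of the error left at the second. Worked on this step, -22.3 kcal/mol less 6.8 kcal/mol makes -29.1 kcal/mol; the value computed at B3LYP-D3(BJ)/def2-SVP is -28.0 kcal/mol, a gap of 1.1 kcal/mol, inside the margin.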